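Exam question: for the step `C1N(S(=O)(c2c[n:8]ccc2N1C)=O)C.C(NC)([CH2:7][Cl:1])=O>>C1N(c2cc[n+:8]([CH2:7]C(NC)=O)cc2S(=O)(=O)N1C)C.[Cl-:1]`, which bonds change, what does the transition state look like, and how large is the barrier?

Answer: N8-C7 forms and C7-Cl1 breaks, and these are the two bonds that change. As drawn, the step is a displacement of halide from an alkyl halide by the ring nitrogen of a pyridine-type ring.

N8 is the ring nitrogen of the substrate's pyridine-type ring, and it carries no substituent in the reactant. In the product it bears the methylene group and a formal positive charge, and Cl1 stands apart as chloride. Both ring carbons bonded to N8 carry hydrogen. One of them is joined to the ring carbon that bears the sulfonyl group. The carbon opposite N8 bears a methylated amine nitrogen, and that nitrogen and the sulfonyl group belong to the fused six-membered ring. C7 is a methylene carbon bonded to Cl1 and to the carbonyl carbon of the methylamide group.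

What, then, does the transition state look like? Two reference lengths come from the outer structures: C7-Cl1 measuring 1.79 Å at the path's reactant end and N8-C7 measuring 1.48 Å at the end of the path. Between them stands a structure with 1.93 Å for N8-C7 and 2.36 Å for C7-Cl1 at the transition state.

In what comes next, GFN2-xTB yielded both the charges and the Wiberg bond orders. How far has each of the two bonds changed in that structure? The calculation finds an N8-C7 bond order of 0.41 in the transition state and a C7-Cl1 bond order of 0.45.

Which partner gives electrons? The substrate has given up charge at the transition state, and the chloroacetamide has taken up charge at the transition state.

How high is the climb to this saddle point? For the energy, the zero is the complex of both partners, in gas-phase free energy (low modes after Grimme, 298 K, 1 atm), except where stated. Both geometries and energies were produced by the neural network potential OrbMol v2. The step carries a 33.1 kcal/mol barrier. The barrier comes from one starting conformer. The potential approximates ωB97M-V with def2-TZVPD.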